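What comes apart in this four-membered ring, and what stands on each side of the step? Take the groups on the reacting atoms straight from the drawing: `O=[C:8]1[CH2:6][C@@H:2](c2cccc(Cl)c2)[O:7]1>>O=[C:8]=[CH2:6].Clc1cccc([CH:2]=[O:7])c1`. As drawn, from left to right, this step is a [2+2] cycloreversion of a beta-lactone to a ketene and a carbonyl compound.

The reactant, `O=[C:8]1[CH2:6][C@@H:2](c2cccc(Cl)c2)[O:7]1`, is a beta-lactone, its ring made of three carbons and one oxygen. C8 is the carbonyl carbon of the lactone: it bears the exocyclic oxygen and is bonded to the ring oxygen O7. Next to it, C6 is a methylene carbon with two hydrogens. C2 bears one hydrogen and a phenyl ring with a chlorine in the meta position, and it is the stereocentre of the drawing.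

On the product side stand two molecules. One is the ketene `[CH2:6]=[C:8]=O`, built from C6, C8 and the carbonyl oxygen of C8. The other is the aldehyde `[O:7]=[CH:2]c1cccc(Cl)c1`, built from C2, O7 and the chlorophenyl group. The stereocentre at C2 is gone in the aldehyde, where C2 has three neighbours. Two bonds break: C6-C2 and O7-C8. C6-C8 rises to a double bond, and C2-O7 rises to a double bond.

Reaction energies are differences between the separate, relaxed molecules of the two sides; electronic energies in the gas phase are used throughout; one set of geometries, optimised at B3LYP-D3(BJ)/def2-SVP, serves both levels. The reaction energy of this step is 26.8 kcal/mol at B3LYP-D3(BJ)/def2-SVP, 21.4 kcal/mol at B3LYP-D3(BJ)/def2-TZVP: the reaction energy shifts by -5.4 kcal/mol. For this class (167 counted steps), the shift has a median of -5.9 kcal/mol, eight of ten from -7.3 kcal/mol to -5.4 kcal/mol; this step, one of those counted, lies at the upper end of that span. For a further step of this class, the class's rule gives its reaction energy at B3LYP-D3(BJ)/def2-TZVP as the one at B3LYP-D3(BJ)/def2-SVP less 5.9 kcal/mol, usually to within 1.4 kcal/mol, as far as that span reaches from the median; the margin is on the shift between the two levels alone, not on how accurate either level is. On this step: 26.8 kcal/mol less 5.9 kcal/mol gives 20.9 kcal/mol; the value computed at B3LYP-D3(BJ)/def2-TZVP is 21.4 kcal/mol; the difference, 0.5 kcal/mol, is inside the margin.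

How often such an estimate holds was counted on some computed cases of the class; for further cases it may hold less often.

On the same geometries the more reliable ωB97M-V/def2-TZVP gives this step a reaction energy of +28.4 kcal/mol.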